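`Fc1cc(F)cc([C@@H:9]([O:6][CH:5]=[CH2:7])[CH:8]=[CH2:3])c1`

The bonds to be made and broken are these: C7-C3 forms, joining the two terminal methylene carbons of the reactant, and O6-C9 breaks, parting the ether oxygen from the carbon that carries the aryl ring. In the same step C5-O6 rises to a double bond and C9-C8 rises to a double bond, while C7-C5 drops to a single bond and C8-C3 drops to a single bond.

The reactant, `Fc1cc(F)cc([C@@H:9]([O:6][CH:5]=[CH2:7])[CH:8]=[CH2:3])c1`, is an ether. On one side of O6 stands C5, a carbon that bears one hydrogen and is double-bonded to the methylene carbon C7. On the other side stands C9, the stereogenic carbon of the molecule, which bears one hydrogen, the aryl ring and C8. C8 in turn bears one hydrogen and is double-bonded to the methylene carbon C3. The aryl ring is a phenyl ring with two fluorine atoms, each meta to the ring carbon joined to C9. Neither fluorine stands on a reacting atom. Apart from the aryl ring, the six reacting atoms carry only hydrogen. At the transition state the reacting atoms make up a ring of six atoms, in a chair.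

The product, `Fc1cc(F)cc(/[CH:9]=[CH:8]/[CH2:3][CH2:7][CH:5]=[O:6])c1`, is an open-chain aldehyde with a chain of five carbons, and it holds no stereogenic carbon. C5 is now the aldehyde carbon, bonded to O6 and C7. C7 and C3 are the two methylene carbons in the middle of the chain, and C8 and C9 carry the double bond at its other end. That double bond is drawn in the (E) form, with the aryl ring and the methylene chain on opposite sides. The aryl ring, with both fluorine atoms in place, stays on C9, now a carbon of that double bond.

As drawn, this reaction is a Claisen-type [3,3]-sigmatropic rearrangement of an allyl vinyl or allyl aryl ether, sulfide or amine; a card of that class is counted over 43 such reactions that we have computed ourselves, each with a path that joins its two ends; all of them are computed here along the path that passes through a chair-shaped saddle point and forms the new stereogenic double bond in the (E) form, and start from a 4-substituted allyl vinyl ether. A barrier counts from the minimum at the reactant end of the path; all energies are electronic, at ωB97M-V/def2-TZVP//B3LYP-D3(BJ)/def2-SVP in the gas phase. On the card the middle eight tenths of the barriers run from 27.7 kcal/mol to 30.9 kcal/mol, around a median of 29.3 kcal/mol. The card's test on itself: each member is left out in turn and given the median of the others; the mean absolute error is 1.2 kcal/mol, and 86% of the estimates lie within two kcal/mol. This reaction's own estimate, made without it, is 29.3 kcal/mol. The barrier from the calculation itself is 29.3 kcal/mol. That lies inside the span of the card's middle eight tenths. The estimate came out exactly right, to the tenth; the card's mean error is 1.2 kcal/mol. At the saddle point, C7-C3 measures 2.38 Å to 2.52 Å in eight of ten of the card's reactions, 2.48 Å by the card's estimate and 2.50 Å in the calculation; O6-C9 measures 1.92 Å to 1.97 Å in eight of ten of the card's reactions, 1.95 Å by the card's estimate and 1.94 Å in the calculation. The saddle point is central, judged by how far the bond changes have come.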